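Start with the groups on and next to the reacting atoms in `N#CC[N:1]=[N+:9]=[N-:2].C/[CH:4]=[CH:6]\C#N>>C[C@@H:4]1[N:1](CC#N)[N:9]=[N:2][C@@H:6]1C#N`. As drawn, from left to right, this step is a 1,3-dipolar cycloaddition of an azide to an alkene. What sits on the azide `N#CC[N:1]=[N+:9]=[N-:2]`? Its three nitrogens form a chain: N1, N9, N2. N1 carries a methylene group, and that methylene group carries a cyano group. N9, in the middle, bears the formal plus charge. N2, at the open end of the chain, bears the formal minus charge and has no substituent.

And the alkene `C/[CH:4]=[CH:6]\C#N`? C4 and C6 are joined by a double bond, and each holds one hydrogen. C4 carries a methyl group. C6 carries a cyano group directly, while in the azide a methylene group lies between N1 and the cyano group. The double bond is drawn with the methyl and cyano groups cis.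

Which atom joins which? Two bonds form. N1-C4 forms between the substituted nitrogen and the carbon with the methyl group. N2-C6 forms between the unsubstituted nitrogen and the carbon with the cyano group. What becomes of the bonds already there? N1-N9 drops to a single bond, and C4-C6 drops to a single bond. Between N9 and N2, the drawings show a double bond on both sides of the arrow.

What is new in the product `C[C@H:4]1[C@@H:6](C#N)[N:2]=[N:9][N:1]1CC#N`? It has a five-membered ring of N1, N9, N2, C6 and C4, and it carries no formal charges. C4 and C6 are now stereocentres, each with its configuration given in the drawing.

Counted from the separated molecules: electronic energies, gas phase, geometries from B3LYP-D3(BJ)/def2-SVP throughout. This step's barrier is 21.5 kcal/mol at M06-2X/def2-TZVP and 19.3 kcal/mol at ωB97M-V/def2-TZVP: it moves by -2.2 kcal/mol. The class's own record, 443 steps computed alike: a median move of -2.4 kcal/mol, eight of ten from -2.7 kcal/mol to -1.9 kcal/mol: this step lies inside that span. What to allow for on a next step of this class computed alike: 0.5 kcal/mol around the barrier at M06-2X/def2-TZVP with the class's median added, as in eight of ten or more of these steps. Held against this step: the sum, 19.1 kcal/mol, lies 0.2 kcal/mol from the barrier at ωB97M-V/def2-TZVP, 19.3 kcal/mol: inside the allowance.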